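`C1COC(C[C:3](CC2OCCO2)=[O+:2][O-:6])O1`

The bonds to be made and broken lie among the labelled atoms C3, O2 and O6 of `C1COC(C[C:3](CC2OCCO2)=[O+:2][O-:6])O1>>C1COC(C[C:3]2(CC3OCCO3)[O:6][O:2]2)O1`. As drawn, from left to right, this step is a closure of a carbonyl oxide to a dioxirane. C3-O6 is the new bond, joining the carbon to the terminal oxygen of the reactant. C3-O2, drawn double in the reactant, drops to a single bond. No drawn bond breaks. In the reactant, C3 has three neighbours: O2 and two methylene carbons. O2 stands between C3 and O6 and bears the formal positive charge, while O6, bonded to O2 alone, bears the formal negative charge; the molecule as a whole is neutral. In the product, C3 has four neighbours: O2, O6 and the two methylene carbons. Neither O2 nor O6 carries a formal charge there, and each is bonded to C3 and to the other oxygen. The product contains a three-membered ring of one carbon and two oxygens, the dioxirane ring. C3 bears no hydrogen on either side of the reaction. The two substituents at C3 are identical as drawn: each methylene carbon links C3 to a dioxolane ring. A dioxolane is a five-membered ring of two oxygens and three carbons. The point of attachment is the ring carbon between the two ring oxygens, and that carbon bears one hydrogen. Both levels are run on one set of geometries, from B3LYP-D3(BJ)/def2-SVP; a reaction energy is the difference between the reactant and the product, each at its lowest located minimum; the energies are electronic, in the gas phase. At B3LYP-D3(BJ)/def2-SVP this step's reaction energy is -18.5 kcal/mol; at ωB97M-V/def2-TZVP it is -25.2 kcal/mol: the reaction energy shifts by -6.7 kcal/mol. Within the class, over 32 counted steps, the shift has a median of -4.6 kcal/mol, eight of ten from -5.9 kcal/mol to -3.8 kcal/mol; among those counted, this step lies under that span. With a further step of this class in hand, take 4.6 kcal/mol off its reaction energy at B3LYP-D3(BJ)/def2-SVP to estimate the one at ωB97M-V/def2-TZVP, give or take 1.3 kcal/mol (how far that span reaches from its median); that margin is on the change of level alone. For this step the rule yields -18.5 kcal/mol less 4.6 kcal/mol, that is -23.1 kcal/mol, where ωB97M-V/def2-TZVP gives -25.2 kcal/mol; the two values lie 2.1 kcal/mol apart, outside the margin; without the median shift the two values lie 6.7 kcal/mol apart.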